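Reacting atoms, as drawn in `C[CH:1](C)[N:5]=[CH2:4]>>C[C:1](C)=[N+:5]=[CH-:4].[H][H]`: C1 carries two methyl groups and H1 and is bonded to N5, while C4, on the other side of N5, is a methylene end carrying H4 and one further hydrogen. In this step a hydrogen-hydrogen bond forms, two carbon-hydrogen bonds break and a carbon-nitrogen single bond becomes a double bond; the steps of its class, steps that start from one molecule, taken from two public data sets and computed anew, all share this pattern of bonds between the same elements. Membership goes by the changing bonds and by which of them share an atom, not by what else the molecule bears; the largest member has 7 non-hydrogen atoms. The reactant is a single open-chain imine: N5 has a single bond to C1 and a double bond to C4, and it carries no hydrogen. H1 and H4 sit on different carbons, one on each side of N5, and those two hydrogens end up bonded to each other. C1-H1 breaks and C4-H4 breaks. H4-H1 forms, and that pair leaves as dihydrogen, the second product. C1-N5 rises to a double bond. In the other product, N5 has a double bond to each of its two carbons and bears a formal positive charge. C1 now bears its two methyl groups and no hydrogen. C4 bears one hydrogen and a formal negative charge. One molecule goes in and two come out. On geometries from B3LYP-D3(BJ)/def2-SVP throughout: electronic energies in the gas phase, with barriers from the minimum at the reactant end of the path. This step's barrier reads 77.0 kcal/mol at M06-2X/def2-TZVP and 76.8 kcal/mol at ωB97M-V/def2-TZVP, a move by -0.2 kcal/mol. Eight of ten of the 49 steps of its class computed alike show a move between -0.5 kcal/mol and +0.5 kcal/mol, with a median of +0.1 kcal/mol: this step lies inside that span. In the median the class hardly moves, by +0.1 kcal/mol: what matters is the allowance; for a next step computed alike expect the barrier at ωB97M-V/def2-TZVP within 0.6 kcal/mol of its barrier at M06-2X/def2-TZVP plus the class's median: of the steps counted, eight of ten or more bear that out. On this step itself the barrier at M06-2X/def2-TZVP lies 0.2 kcal/mol from the one at ωB97M-V/def2-TZVP; the median added brings it to 77.1 kcal/mol, 0.3 kcal/mol away: within the allowance; on this step the median added makes the miss larger, not smaller. The 49 steps counted include this step.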